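Start with the drawing and the groups on its reacting atoms: `CS[C:4](=[S:3])[O:6][C@H:5](C(=O)C(F)(F)F)[CH3:7]>>CS[C:4]([SH:3])=[O:6].O=C(C(F)(F)F)[CH:5]=[CH2:7]`. The step drawn here, read from left to right, is a Chugaev elimination.

The reactant, `CS[C:4](=[S:3])[O:6][C@@H:5]([CH3:7])C(=O)C(F)(F)F`, is a xanthate ester, and it reads best from the middle outward. At its centre stands C4, the thiocarbonyl carbon: it carries S3 by a double bond, O6 by a single bond, and a methylthio group. O6 links C4 to C5. C5 is a stereocentre and bears four different things: O6, one hydrogen, the methyl carbon C7, and a ketone carbonyl whose carbon also carries a trifluoromethyl group. C7 is a plain methyl group with three hydrogens, and H7 is one of them. The methylthio group, the ketone carbonyl and the trifluoromethyl group all appear on the right-hand side as they stand on the left.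

Six atoms react: H7, S3, C4, O6, C5 and C7. At the saddle point they form a ring of six atoms, with the ketone carbonyl s-cis to the forming C7-C5 double bond. Across the step two bonds break and one forms, and three further bonds change their order. The one molecule on the left becomes two on the right, and the cut between them is C5-O6, which breaks.

On the sulfur side, H7-S3 forms, C4-S3 drops to a single bond and O6-C4 rises to a double bond. That gives `CS[C:4](=[O:6])[SH:3]`, with S3 now bearing the former H7 and a new carbonyl at C4 beside the methylthio group. On the carbon side, H7-C7 breaks and C7-C5 rises to a double bond. That gives the enone `[CH2:7]=[CH:5]C(=O)C(F)(F)F`, whose C5 bears one hydrogen and the ketone carbonyl and whose C7 bears two hydrogens.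

Counted from the reactant at its lowest located minimum; in this class one molecule passes through the saddle point; all at B3LYP-D3(BJ)/def2-SVP, geometries and harmonic frequencies too, as an ideal gas at 298.15 K and 1 atm. Added here are the changes in zero-point energy and thermal enthalpy and the entropy term, which is minus the temperature times the change in entropy. A correction of -3.2 kcal/mol leads from 35.9 kcal/mol in electronic energy to 32.7 kcal/mol in free energy. Over 109 counted reactions of the class: a median of -4.8 kcal/mol, -5.9 kcal/mol to -3.2 kcal/mol for four in five; here it lies at the upper end of that range. What to try on a further reaction of the class: take off 4.8 kcal/mol, allow a margin of 1.6 kcal/mol; at least four cases in five stayed inside that. 35.9 kcal/mol less 4.8 kcal/mol leaves 31.1 kcal/mol; computed: 32.7 kcal/mol; the gap, 1.6 kcal/mol, lies inside the margin.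

How often such an estimate holds was counted on some computed cases of the class; for further cases it may hold less often.

With the geometries unchanged, a better level, ωB97M-V/def2-TZVP, gives this step an electronic barrier of 43.8 kcal/mol.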